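Reading the structures as drawn, `[H]/[N:5]=[NH+:6]\[CH-:9]C.N[CH2:4]O>>C[CH:9]([NH:6][NH2:5])[CH:4](N)O`: C9 carries a methyl group and sits next to N6, while C4 carries an amino group and a hydroxyl group. A class here gathers steps in which the same bonds change; in this step a carbon-carbon bond forms, a hydrogen-nitrogen bond forms, a carbon-hydrogen bond breaks and a nitrogen-nitrogen double bond becomes a single bond; its fellow members are steps that start from two molecules, from a public data set, recomputed here. Of a structure only the changing bonds, and which of them have an atom in common, decide on membership; 9 non-hydrogen atoms is the largest member's size.

One molecule is an open chain of four heavy atoms: N5 is doubly bonded to N6, N6 is singly bonded to C9, and C9 is bonded to the methyl carbon. N5 and N6 each bear one hydrogen, and C9 bears one too. The formal charges sit on neighbouring atoms, plus on N6 and minus on C9, and the molecule as a whole is neutral. The other molecule has a single carbon, C4, with two hydrogens, and one of these is H4. Two bonds form and one breaks. C4-C9 forms and joins the two molecules carbon to carbon. C4-H4 breaks and N5-H4 forms, which passes H4 from carbon to nitrogen in the same step. N6-N5 drops to a single bond. At the saddle point the reacting atoms C4, H4, N5, N6 and C9 form a ring of five atoms. The product has no formal charges: C9 now bears C4, N5 bears two hydrogens, C4 keeps one hydrogen, and N6 is a neutral nitrogen between C9 and N5.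

Both barriers count from the separated molecules, at B3LYP-D3(BJ)/def2-SVP in the gas phase, with geometries and harmonic frequencies of that level; in this class two molecules meet at the saddle point. To the electronic barrier is added the change in zero-point energy, the energy that a molecule's vibrations keep even at absolute zero. With zero-point energy the barrier of this step reads 32.2 kcal/mol, in electronic energy 33.6 kcal/mol: they differ by the correction, -1.4 kcal/mol. Four in five of 36 counted steps of the class show a correction from -2.0 kcal/mol to -0.4 kcal/mol, median -1.1 kcal/mol; this step's correction lies inside that range. Taking 1.1 kcal/mol off the electronic barrier of each of these steps gave the one with zero-point energy to within 0.9 kcal/mol in at least four cases in five: the margin to keep. What the median correction gives here, 32.5 kcal/mol, misses the computed 32.2 kcal/mol by 0.3 kcal/mol: inside the margin.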